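I look at the reacting atoms as drawn in `O=C[C:8]([CH:4]=[CH2:7])=[CH2:2].CN(C)C(=O)C[CH:3]=[O:5]>>CN(C)C(=O)C[C@@H:3]1[CH2:7][CH:4]=[C:8](C=O)[CH2:2][O:5]1`. C8 carries a formyl group. C4 joins C8 to C7. So the diene runs C2, C8, C4, C7, with a methylene at each end. C3 is an aldehyde carbon, double-bonded to O5. One methylene links C3 to the dimethylamide group.

Now I read off the changes. C7-C3 forms. C2-O5 forms. That makes two new bonds. C4-C8 rises to a double bond. C7-C4 drops to a single bond, and so does C8-C2. C3-O5 drops to a single bond. The product ring holds six atoms: O5, C2, C8, C4, C7 and C3. The formyl group stays on C8. The step drawn here, read from left to right, is a hetero-Diels-Alder reaction of a diene with a heterodienophile. At the saddle point the reacting atoms form a ring of six atoms, and the shape is endo.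

How hard should this be? The forecaster reasoned that the formyl group would leave the diene electron-poor. It reasoned that a simple aldehyde carbonyl would be a poor partner too. The forecaster expected little charge-transfer help at the saddle point. It thought that the lost diene conjugation would push the barrier up. It thought that bringing the carbonyl pi bond into a ring would cost energy as well.

What about the whole step? The forecaster reasoned that two pi bonds would be traded for two sigma bonds. It expected the new carbon-oxygen bond to be strong. It expected the conjugation of the formyl group to survive. It reasoned that the strong carbonyl pi bond would trim the gain.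

I need a number now. Here the level is ωB97M-V/def2-TZVP//B3LYP-D3(BJ)/def2-SVP in the gas phase, energies are told in electronic energy and a barrier is measured from the separated molecules, save where something else is named. The climb comes out as a barrier of 21.1 kcal/mol above the separated molecules, in electronic energy at ωB97M-V/def2-TZVP//B3LYP-D3(BJ)/def2-SVP in the gas phase. The blind forecast of 26.0 kcal/mol for the barrier in electronic energy above the separated molecules at ωB97M-V/def2-TZVP//B3LYP-D3(BJ)/def2-SVP in the gas phase turned out 4.9 kcal/mol too high.

Next I ask where the count starts. The two molecules can start apart, or from the complex that they form. The same saddle point carries a barrier of 27.1 kcal/mol above the complex of the two partners, in electronic energy at ωB97M-V/def2-TZVP//B3LYP-D3(BJ)/def2-SVP in the gas phase. Now the distance between the two zeros. Counted from the complex of the two partners the barrier in electronic energy at B3LYP-D3(BJ)/def2-SVP in the gas phase is 7.4 kcal/mol higher than counted from the separated molecules. Keep basis-set superposition in mind: with a double-zeta basis, partners that sit close use each other's basis functions, so the complex and the saddle point both come out a few kcal/mol too low relative to the separated molecules.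

I turn to the method and keep the geometries. With the saddle point and the minima on both sides kept as optimised at B3LYP-D3(BJ)/def2-SVP, the barrier in electronic energy above the separated molecules in the gas phase comes to 15.9 kcal/mol at B3LYP-D3(BJ)/def2-SVP, 19.9 kcal/mol at M06-2X/6-311+G(d,p), 20.9 kcal/mol at ωB97X-D/6-311+G(d,p), 18.9 kcal/mol at ωB97X-D/def2-SVP and 21.1 kcal/mol at ωB97M-V/def2-TZVP. I take the shifts one at a time. Going from B3LYP-D3(BJ)/def2-SVP to M06-2X/6-311+G(d,p)//B3LYP-D3(BJ)/def2-SVP, in electronic energy in the gas phase, raises the barrier, counted from the separated molecules, by 4.0 kcal/mol. Next, going from B3LYP-D3(BJ)/def2-SVP to ωB97X-D/6-311+G(d,p)//B3LYP-D3(BJ)/def2-SVP, in electronic energy in the gas phase, raises the barrier, counted from the separated molecules, by 5.0 kcal/mol. Then, going from B3LYP-D3(BJ)/def2-SVP to ωB97X-D/def2-SVP//B3LYP-D3(BJ)/def2-SVP, in electronic energy in the gas phase, raises the barrier, counted from the separated molecules, by 3.0 kcal/mol.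

Now I follow the step to its end. The step shows a reaction energy that comes to -20.1 kcal/mol between the minima at the two ends of the path, in electronic energy at ωB97M-V/def2-TZVP//B3LYP-D3(BJ)/def2-SVP in the gas phase. It also shows a reaction energy that comes to -18.6 kcal/mol between the minima at the two ends of the path, in electronic energy at B3LYP-D3(BJ)/def2-SVP in the gas phase. The two sides have a reaction energy that comes to -33.2 kcal/mol between the separate, relaxed molecules of the two sides, in electronic energy at ωB97M-V/def2-TZVP//B3LYP-D3(BJ)/def2-SVP in the gas phase. The blind forecast of -19.0 kcal/mol for the reaction energy in electronic energy between the separate, relaxed molecules of the two sides at ωB97M-V/def2-TZVP//B3LYP-D3(BJ)/def2-SVP in the gas phase turned out 14.2 kcal/mol too high.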